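On the board we have `N[CH2:4]O.C=[C:5](C)[C:7](C)=O>>C[C:7](=O)[C@H:4](N)O.C=[CH:5]C`, and the forecaster thought of a four-centre exchange. Partner A is `N[CH2:4]O`, which bears C4 and H4, and partner B is `C=[C:5](C)[C:7](C)=O`, which bears C5 and C7.

Let us read the drawing slowly before we go further. C4 carries an amino group, a hydroxyl group and H4. C5 stands in a double bond to a methylene end, and it carries a methyl group and the acetyl group, whose carbonyl carbon is C7. Two bonds form, H4-C5 and C4-C7, and two break, C4-H4 and C7-C5. The double bond at C5 stands on both sides of the arrow, so the alkene survives with a hydrogen where the acetyl group was.

The forecaster pictured the acetyl group and H4 trading places in a single move. It reasoned that H4, C4, C7 and C5 would all have to be close at once. The forecaster expected such an arrangement to be electronically poorly matched. It argued that the amino and hydroxyl groups would let H4 leave with hydride character. It also thought that C7 would be the natural acceptor for C4. The forecaster judged that these effects would ease the climb but could not remove the cost of the four-centre arrangement. From that balance the forecaster guessed a figure for the barrier. It reasoned that H4 should sit roughly midway, since it would be moving between two carbons of comparable character. The forecaster guessed one length for C4-H4 and one for H4-C5 to go with that picture. A balanced geometry with all four bonds partly made or broken should mean a central transition state.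

Now we turn to the calculation, and we begin with the hydrogen, one bond at a time. The bond that breaks starts from C4-H4 measuring 1.11 Å at the reactant end of the path, and the calculation then has C4-H4 measuring 1.66 Å at the transition state. The forecast of 1.40 Å for C4-H4 is 0.26 Å shorter than the calculated value. On the other side of the hydrogen, the optimised structures have H4-C5 measuring 1.10 Å at the product end of the path, and H4-C5 measuring 1.40 Å at the transition state. The forecast of 1.45 Å for H4-C5 is 0.05 Å longer than the calculated value and counts as a hit.

Let us move to the two carbon-carbon contacts of the ring, where we find C4-C7 measuring 2.01 Å and C7-C5 measuring 1.89 Å. What carries the system across? The motion along the path comes as a single imaginary frequency of 1261i cm-1. Of the stretching of the four forming and breaking bonds in the imaginary mode, H4-C5 makes up 49%, and of the stretching of the four forming and breaking bonds in the imaginary mode, C4-H4 makes up 45%. For the carbon-carbon pair, of the stretching of the four forming and breaking bonds in the imaginary mode, C4-C7 makes up 3%, and of the stretching of the four forming and breaking bonds in the imaginary mode, C7-C5 makes up 3%.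

Lengths are one ruler, and we want a second one. The bond orders are of Wiberg's kind, in the IAO basis and the charges are IAO charges, at B3LYP-D3(BJ)/def2-SVP. Around the hydrogen we have C4-H4 with a bond order of 0.13 at the transition state and H4-C5 with a bond order of 0.30. Between the carbons we have C4-C7 with a bond order of 0.44 and C7-C5 with a bond order of 0.48. How far has each bond come? C4-H4 has covered 86% of the way to its product bond order, and H4-C5 has covered 32% of the way to its product bond order. C4-C7 has covered 48% of the way to its product bond order, and C7-C5 has covered 54% of the way to its product bond order. On average the four forming and breaking bonds stand at 55% of their change in bond order, with a synchronicity of 0.81 at the transition state. The path has a single stage. The blind forecast that the transition state would be central holds: this is a central transition state.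

Between the two molecules, partner A has given up 0.25 e of charge at the transition state, and partner B has taken up 0.25 e of charge at the transition state. For the frontier orbitals, the gap from the HOMO of partner B to the LUMO of partner A at B3LYP-D3(BJ)/def2-SVP, 8.1 eV, is larger than the gap from the HOMO of partner A to the LUMO of partner B at B3LYP-D3(BJ)/def2-SVP, 5.1 eV.

That leaves the energy, so we write the convention on the board. The level is ωB97M-V/def2-TZVP//B3LYP-D3(BJ)/def2-SVP in the gas phase and the energies are given in electronic energy, unless something else is named; a barrier is counted from the complex of the two partners. The balance of the step comes to a reaction energy of 1.7 kcal/mol in electronic energy between the minima at the two ends of the path at ωB97M-V/def2-TZVP//B3LYP-D3(BJ)/def2-SVP in the gas phase. Next we split the climb into its parts. The 56.4 kcal/mol of electronic energy to distort partner A, the 44.1 kcal/mol of electronic energy to distort partner B and the electronic interaction energy of -29.1 kcal/mol between them add up to the barrier of 71.4 kcal/mol in electronic energy above the separated molecules at B3LYP-D3(BJ)/def2-SVP in the gas phase. Now the height itself, where the calculation has a barrier of 83.3 kcal/mol in electronic energy above the complex of the two partners at B3LYP-D3(BJ)/def2-SVP in the gas phase. One caution: in a basis of this size each partner borrows the other's basis functions once the two are close, which lowers the complex and the transition state by a few kcal/mol against the separated molecules (basis-set superposition). Two further figures remain for the same saddle point. Next comes a barrier of 85.9 kcal/mol in electronic energy above the complex of the two partners at M06-2X/def2-TZVP//B3LYP-D3(BJ)/def2-SVP in the gas phase. And then we have a barrier of 86.7 kcal/mol in electronic energy above the complex of the two partners at ωB97M-V/def2-TZVP//B3LYP-D3(BJ)/def2-SVP in the gas phase. The blind forecast of 52.0 kcal/mol for the barrier in electronic energy above the complex of the two partners at ωB97M-V/def2-TZVP//B3LYP-D3(BJ)/def2-SVP in the gas phase lies 34.7 kcal/mol under the calculated value.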